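How high is the barrier of this step, when one saddle point can be quoted as several numbers?

Start with the step as drawn: `C/[N+:1]([CH2-:9])=[CH:8]/[C:6](C)=O.CC(=O)[C:7](C)=[CH2:4]>>CC(=O)[C@:7]1(C)[CH2:9][N:1](C)[C@H:8]([C:6](C)=O)[CH2:4]1`. On the left, N1 carries a formal positive charge and a methyl group. It is bonded to C9, a bare methylene end with a formal negative charge, and doubly bonded to C8. C8 carries one hydrogen and an acetyl group, whose carbonyl carbon is C6. In the other molecule, C7 carries a methyl group and an acetyl group, and its double bond runs to the terminal C4. On the right, C8-C4 and C9-C7 are new bonds, C4-C7 and N1-C8 each drop to a single bond, and the product is a five-membered ring holding N1. As drawn, from left to right, this step is a 1,3-dipolar cycloaddition of an azomethine ylide to an alkene.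

Now look at this the way a forecaster did, with the structures alone. The forecaster reasoned that the bare C9 should be very nucleophilic. It reasoned that the acetyl group on C8 should delocalize the charge of the ylide. It reasoned that the acetyl group on C7 should make C4 the electron-poor end of the alkene. The forecaster judged these electronics favourable for the barrier. The forecaster reasoned that two carbon-carbon sigma bonds and a saturated amine should release energy. It expected the new quaternary centre at C7 to temper that release.

Before any number, one convention: here the level is ωB97M-V/def2-TZVP//B3LYP-D3(BJ)/def2-SVP in the gas phase, energies are told in electronic energy and a barrier is measured from the separated molecules, save where something else is named. Counted that way, the step has a barrier of 2.4 kcal/mol at ωB97M-V/def2-TZVP//B3LYP-D3(BJ)/def2-SVP in the gas phase, in electronic energy, above the separated molecules. The blind forecast of 10.0 kcal/mol for the barrier in electronic energy above the separated molecules at ωB97M-V/def2-TZVP//B3LYP-D3(BJ)/def2-SVP in the gas phase proved 7.6 kcal/mol too high.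

That is the bare electronic figure, so let us go through the other kinds of energy one at a time. Zero-point energy is the vibrational energy that a molecule keeps even in its lowest vibrational state. Including it brings a barrier of 4.0 kcal/mol at ωB97M-V/def2-TZVP//B3LYP-D3(BJ)/def2-SVP in the gas phase, in electronic energy with zero-point energy, above the separated molecules. Next comes a barrier of 3.4 kcal/mol at ωB97M-V/def2-TZVP//B3LYP-D3(BJ)/def2-SVP in the gas phase, in enthalpy, above the separated molecules. The step then shows a barrier of 17.4 kcal/mol at ωB97M-V/def2-TZVP//B3LYP-D3(BJ)/def2-SVP in the gas phase, in free energy (harmonic, 1 atm), above the separated molecules. A separate treatment of the low modes gives a barrier of 17.9 kcal/mol at ωB97M-V/def2-TZVP//B3LYP-D3(BJ)/def2-SVP in the gas phase, in free energy (low modes after Grimme, 1 atm), above the separated molecules. Changing the standard state gives a barrier of 15.6 kcal/mol at ωB97M-V/def2-TZVP//B3LYP-D3(BJ)/def2-SVP in the gas phase, in free energy (harmonic, 1 M), above the separated molecules, and with both changes in place the calculation has a barrier of 16.0 kcal/mol at ωB97M-V/def2-TZVP//B3LYP-D3(BJ)/def2-SVP in the gas phase, in free energy (low modes after Grimme, 1 M), above the separated molecules.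

So far every count began at the separated molecules. The other starting point is the complex that the two partners form, the minimum at the reactant end of the path. From there the step shows a barrier of 11.0 kcal/mol at ωB97M-V/def2-TZVP//B3LYP-D3(BJ)/def2-SVP in the gas phase, in electronic energy, above the complex of the two partners. The same start gives a barrier of 13.1 kcal/mol at ωB97M-V/def2-TZVP//B3LYP-D3(BJ)/def2-SVP in the gas phase, in free energy (harmonic, 1 atm), above the complex of the two partners. Counted from the complex of the two partners the barrier in electronic energy at B3LYP-D3(BJ)/def2-SVP in the gas phase is 10.9 kcal/mol higher than counted from the separated molecules. Keep basis-set superposition in mind: with a double-zeta basis, partners that sit close use each other's basis functions, so the complex and the saddle point both come out a few kcal/mol too low relative to the separated molecules.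

Now for where the step leads. The step closes with a reaction energy of -39.4 kcal/mol at ωB97M-V/def2-TZVP//B3LYP-D3(BJ)/def2-SVP in the gas phase, in electronic energy, between the minima at the two ends of the path. The calculation also has a reaction energy of -30.5 kcal/mol at B3LYP-D3(BJ)/def2-SVP in the gas phase, in electronic energy, between the minima at the two ends of the path. Its remaining figure is a reaction energy of -55.8 kcal/mol at ωB97M-V/def2-TZVP//B3LYP-D3(BJ)/def2-SVP in the gas phase, in electronic energy, between the separate, relaxed molecules of the two sides. The blind forecast of -41.0 kcal/mol for the reaction energy in electronic energy between the separate, relaxed molecules of the two sides at ωB97M-V/def2-TZVP//B3LYP-D3(BJ)/def2-SVP in the gas phase proved 14.8 kcal/mol too high. This step's numbers are for its exo transition state.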